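`C[C:9](F)=[C:7]=O.C1C[CH:6]=[CH:3]1>>C[C@@:9]1(F)[C:7](=O)[C@@H:3]2CC[C@H:6]12`

`C[C:9](C)=[C:7]=O.C1C[CH:6]=[CH:3]1>>C[C:9]1(C)[C:7](=O)[C@H:3]2CC[C@@H:6]12`

Taken from left to right as drawn, each of the two reactions is a [2+2] cycloaddition of a ketene with an alkene to a cyclobutanone.

One group separates the two reactions: the fluoro member has a fluorine atom on C9, and the methyl member has a methyl group there. On the left-hand side of each reaction stand two molecules: the ketene, with C9 double-bonded to C7 and C7 double-bonded to oxygen, and cyclobutene, whose ring double bond joins C3 and C6. On the right-hand side stands one molecule, a cyclobutanone whose ring runs through C9, C7, C3 and C6 and shares C3-C6 with a further four-membered ring. The right-hand side has two bonds that the left-hand side lacks: C9-C6 forms and C7-C3 forms. No bond breaks; C9-C7 drops to a single bond, and C3-C6 drops to a single bond. The changed group sits directly on C9, an atom whose bonds change, on both sides: on the ketene carbon at the left, on the ring carbon bonded to C6 and C7 at the right.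

Both reaction energies are defined alike: the difference between the separate, relaxed molecules of the two sides, with the left-hand side subtracted; lower means further towards the negative; at 1.0 kcal/mol or less apart, two reaction energies are too close to call; the structures of reactants and products were optimised once, in the gas phase, and both media use them; the four reaction energies are electronic energies, computed at B3LYP-D3(BJ)/def2-SVP. Taken in the gas phase, the reaction energy is -46.6 kcal/mol in the fluoro member's case and -33.2 kcal/mol in the methyl member's; the two differ by 13.4 kcal/mol, with the fluoro member the lower. In a conductor-like polarizable continuum model of acetonitrile the reaction energy of the fluoro member is -48.3 kcal/mol and that of the methyl member -34.4 kcal/mol; the fluoro member's reaction energy is the lower of the two, by 13.9 kcal/mol. The methyl member's reaction energy less the fluoro member's equals the energy of an exchange on paper, in which the methyl member's reaction runs forwards and the fluoro member's backwards. From the gas phase to the conductor-like model of acetonitrile, -1.7 kcal/mol is the shift of the fluoro member's reaction energy and -1.2 kcal/mol that of the methyl member's; the difference reads +13.4 kcal/mol in the gas phase and +13.9 kcal/mol in the conductor-like model of acetonitrile and so changes by 0.5 kcal/mol. The count for this class covers 40 pairs built from 53 reactions: a reaction energy shifts by 1.5 kcal/mol in the median, a difference by 0.5 kcal/mol (sizes only); eight in ten differences change by 0.8 kcal/mol at most; 36 pairs can be ranked in the gas phase, and in the conductor-like model of acetonitrile the ranking is unchanged in 36, reversed in none and lost, as too close, in none; this pair is one of the pairs counted for the class. Looking ahead to the next pair of this class, take the difference in the conductor-like model of acetonitrile to be its value in the gas phase: within 0.8 kcal/mol of that value eight times out of ten; of the 36 ranked pairs the ranking survives in 36; one reaction energy alone shifts by 1.5 kcal/mol in the median, at least double the 0.5 kcal/mol of a difference; the accuracy of the continuum model is not what these counts test. This pair: a change of 0.5 kcal/mol in the difference, within the 0.8 kcal/mol that covers eight pairs in ten; in the gas phase as in the conductor-like model of acetonitrile, the lower reaction energy belongs to the fluoro member.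

How often such an estimate holds was counted on some computed cases of the class; for further cases it may hold less often.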